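Frontier orbital energies open the analysis of `N=[C:9]([CH3:7])[CH3:6].CC[N:3]=[O:4]>>N=[C:9]=[CH2:6].CC[N@@H+:3]([O-:4])[CH3:7]`, where partner A is `CC[N:3]=[O:4]`, which bears N3 and O4, and partner B is `[CH3:7][C:9]([CH3:6])=N`, which bears H6, C6, C7 and C9. The calculation places the HOMO of partner A at -6.1 eV at B3LYP-D3(BJ)/def2-SVP and the LUMO of partner A at -2.2 eV at B3LYP-D3(BJ)/def2-SVP. On the other side stand the HOMO of partner B at -6.9 eV at B3LYP-D3(BJ)/def2-SVP and the LUMO of partner B at 0.2 eV at B3LYP-D3(BJ)/def2-SVP. Two pairings of these orbitals are open to the approaching molecules, and the gap from the HOMO of partner A to the LUMO of partner B at B3LYP-D3(BJ)/def2-SVP, 6.2 eV, is larger than the gap from the HOMO of partner B to the LUMO of partner A at B3LYP-D3(BJ)/def2-SVP, 4.7 eV.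

The drawn structures state the task. C9 carries two methyl groups, C6 and C7, and a doubly bonded nitrogen, while N3 carries an ethyl group and a double bond to O4. H6 moves from C6 to N3, and C7 moves from C9 to N3. Two bonds form, N3-H6 and N3-C7, and two break, C6-H6 and C7-C9. N3-O4 drops to a single bond, and C6-C9 rises to a double bond. Do both transfers run in a single stage, and how far has each bond come at the saddle point?

The path has a single stage. The reactant carries C6-H6 at 1.10 Å at the reactant end of the path and C7-C9 at 1.51 Å, and the saddle point has N3-H6 at 1.56 Å and N3-C7 at 2.10 Å and C6-H6 at 1.19 Å and C7-C9 at 2.41 Å at the transition state. Charges are IAO charges and bond orders are Wiberg bond orders in the IAO basis, at B3LYP-D3(BJ)/def2-SVP. On that scale, C7-C9 has made 72% of its change in bond order at the transition state, and N3-C7 has made 45% of its change in bond order. For the hydrogen, C6-H6 has made 29% of its change in bond order, and N3-H6 has made 28% of its change in bond order. As for the sequence, along the path C7-C9 changes before C6-H6. The saddle point is central, and the four forming and breaking bonds have made 43% of their change in bond order on average at the transition state.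

Which partner gives electrons on the way there? Partner B has given up 0.15 e of charge at the transition state, and partner A has taken up 0.15 e of charge at the transition state.

What does it cost to bend each partner into shape? The electronic distortion energy of partner A at B3LYP-D3(BJ)/def2-SVP in the gas phase, 3.1 kcal/mol, is smaller than that of partner B, 98.0 kcal/mol. Against this stands an electronic interaction energy of -18.2 kcal/mol between the two distorted partners at the transition state at B3LYP-D3(BJ)/def2-SVP in the gas phase.

The energies of the whole step come next, and unless something else is named, an energy here is an electronic energy at ωB97M-V/def2-TZVP on geometries from B3LYP-D3(BJ)/def2-SVP in the gas phase, and a barrier is counted from the separated molecules. How high is the barrier? The calculation arrives at a barrier in electronic energy above the separated molecules at ωB97M-V/def2-TZVP//B3LYP-D3(BJ)/def2-SVP in the gas phase that comes to 98.5 kcal/mol. Where does the step end? Its balance is a 29.5 kcal/mol reaction energy in electronic energy between the separate, relaxed molecules of the two sides at ωB97M-V/def2-TZVP//B3LYP-D3(BJ)/def2-SVP in the gas phase.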